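I start with the two molecules as drawn. The one partner is `O[CH2:3][NH2:1]`. Its carbon C3 carries a hydroxyl group, the hydrogen H3 and the nitrogen N1. N1 is an amino nitrogen and carries H1. The other partner is `C[C:4](C)=[CH2:2]`. Its C4 bears two methyl groups and is doubly bonded to C2, a plain methylene end.

Now the products. I get `[H]/[N:1]=[CH:3]/O` and `C[CH:4](C)[CH3:2]`. So two hydrogens cross over from one molecule to the other. I go through the bonds one by one. C3-H3 breaks. N1-H1 breaks. H3-C4 forms. H1-C2 forms. C3-N1 rises to a double bond. C4-C2 drops to a single bond. I count the atoms that take part: N1, H1, C2, C4, H3, C3, and back to N1. That is a ring of six atoms at the transition state.

H3 goes to the carbon with the two methyl groups. H1 goes to the methylene end. One hydrogen leaves a carbon, the other leaves a nitrogen.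

My questions are these. Do the two hydrogens leave their old partners together, or one after the other? Where on the path does the transition state lie? How high is it?

I need a yardstick for the bonds: the bond orders are of Wiberg's kind, in the IAO basis. I need a convention for the energies as well: the level is B3LYP-D3(BJ)/def2-SVP in the gas phase and the energies are given in electronic energy, unless something else is named; a barrier is counted from the complex of the two partners.

I walk the path from the reactant end. The place to stop is the top. There I look at all four bonds to the two hydrogens, the old ones and the new ones side by side. The calculation finds that 43% into the stretch of the path in which the bonds change, the electronic energy at B3LYP-D3(BJ)/def2-SVP in the gas phase stands at 39.8 kcal/mol above the complex of the two partners; H3-C4 is 1.36 Å long (bond order 0.44), H1-C2 is 1.43 Å long (0.42), C3-H3 is 1.34 Å long (0.48), N1-H1 is 1.26 Å long (0.51).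

Is that point the saddle itself? Yes: the transition state comes at 43% of the stretch of the path in which the bonds change.

Now the question of sequence for the two bonds that break. I follow each of them over the whole stretch. As the calculation has it, along the path C3-H3 and N1-H1 change together. At the top itself, C3-H3 and N1-H1 are about equally far along at the transition state.

Next the height. For the climb the calculation gives a 39.8 kcal/mol barrier in electronic energy above the complex of the two partners at B3LYP-D3(BJ)/def2-SVP in the gas phase. On the same geometries it also gives a 47.1 kcal/mol barrier in electronic energy above the complex of the two partners at ωB97M-V/def2-TZVP//B3LYP-D3(BJ)/def2-SVP in the gas phase.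

I move on past the top, toward the product end. What is there to look at? H3 and H1 again, now with respect to C4 and C2 on the one side and to C3 and N1 on the other. I also want the energy that remains there. Close to the end of the stretch, the calculation finds that 97% into the stretch of the path in which the bonds change, the electronic energy at B3LYP-D3(BJ)/def2-SVP in the gas phase stands at 3.4 kcal/mol above the complex of the two partners; H3-C4 is 1.08 Å long (bond order 0.88), H1-C2 is 1.09 Å long (0.91), C3-H3 is 1.79 Å long (0.06), N1-H1 is 1.95 Å long (0.05).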